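`C[c:1]1o[c:4](C)[cH:8][cH:9]1.N#Cc1cccc([CH:7]=[O:3])c1`

Six atoms make up the ring in which the bonds change at the saddle point: C1, C9, C8, C4, O3 and C7, in the step `C[c:1]1o[c:4](C)[cH:8][cH:9]1.N#Cc1cccc([CH:7]=[O:3])c1>>C[C@:1]12O[C@:4](C)([CH:8]=[CH:9]1)[O:3][C@H:7]2c1cccc(C#N)c1`. The transition state is the exo one. As drawn, from left to right, this step is a hetero-Diels-Alder reaction of a diene with a heterodienophile.

Reading the structures: `C[c:1]1[cH:9][cH:8][c:4](C)o1` carries one methyl group on C1 and one on C4, and its ring oxygen bridges those two carbons. `N#Cc1cccc([CH:7]=[O:3])c1` has the aldehyde group, carbon C7 and oxygen O3, on a benzene ring that also bears a cyano group. Two bonds form, C1-C7 and C4-O3. C7-O3 drops to a single bond. C1-C9 and C8-C4 each drop to a single bond, and C9-C8 rises to a double bond.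

The saddle point and the minima on both sides were optimised at B3LYP-D3(BJ)/def2-SVP in gas phase; each of the other levels in these notes is a single point on those geometries. What do I want to pin down? How high is the barrier at the geometry's own level, does the reaction energy land above or below zero, and how far does the barrier shift from one level to the next?

Unless the sentence names something else, read every energy as electronic energy at B3LYP-D3(BJ)/def2-SVP in the gas phase and every barrier as measured from the separated molecules. For the step as drawn, the calculation has a 19.4 kcal/mol barrier at B3LYP-D3(BJ)/def2-SVP in the gas phase, in electronic energy, above the separated molecules. For the product end of the step, the computed value is a reaction energy of 5.2 kcal/mol at B3LYP-D3(BJ)/def2-SVP in the gas phase, in electronic energy, between the separate, relaxed molecules of the two sides.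

Now the other levels, taken by their names. Start with B3LYP/6-31G(d). The saddle point here comes with a 28.4 kcal/mol barrier at B3LYP/6-31G(d)//B3LYP-D3(BJ)/def2-SVP in the gas phase, in electronic energy, above the separated molecules. The product end carries a reaction energy of 13.2 kcal/mol at B3LYP/6-31G(d)//B3LYP-D3(BJ)/def2-SVP in the gas phase, in electronic energy, between the separate, relaxed molecules of the two sides. From B3LYP-D3(BJ)/def2-SVP to B3LYP/6-31G(d)//B3LYP-D3(BJ)/def2-SVP the barrier, counted from the separated molecules, rises by 9.0 kcal/mol; both barriers are in electronic energy in the gas phase.

Keeping the functional of the geometry's own level and changing only the basis set brings in the next entry. The saddle point now comes with a 23.1 kcal/mol barrier at B3LYP-D3(BJ)/def2-TZVP//B3LYP-D3(BJ)/def2-SVP in the gas phase, in electronic energy, above the separated molecules. The product end carries a reaction energy of 9.4 kcal/mol at B3LYP-D3(BJ)/def2-TZVP//B3LYP-D3(BJ)/def2-SVP in the gas phase, in electronic energy, between the separate, relaxed molecules of the two sides. From B3LYP-D3(BJ)/def2-SVP to B3LYP-D3(BJ)/def2-TZVP//B3LYP-D3(BJ)/def2-SVP the barrier, counted from the separated molecules, rises by 3.7 kcal/mol; both barriers are in electronic energy in the gas phase.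

Then a different functional, with two basis sets, starting with M06-2X/6-311+G(d,p). The calculation assigns the saddle point a 19.3 kcal/mol barrier at M06-2X/6-311+G(d,p)//B3LYP-D3(BJ)/def2-SVP in the gas phase, in electronic energy, above the separated molecules. The product end carries a reaction energy of -0.2 kcal/mol at M06-2X/6-311+G(d,p)//B3LYP-D3(BJ)/def2-SVP in the gas phase, in electronic energy, between the separate, relaxed molecules of the two sides. From B3LYP-D3(BJ)/def2-SVP to M06-2X/6-311+G(d,p)//B3LYP-D3(BJ)/def2-SVP the barrier, counted from the separated molecules, moves by 0.1 kcal/mol: the two values count as about the same; both barriers are in electronic energy in the gas phase.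

On to the second basis set of that pair. The saddle point has a 21.2 kcal/mol barrier at M06-2X/def2-TZVP//B3LYP-D3(BJ)/def2-SVP in the gas phase, in electronic energy, above the separated molecules. The product end has a reaction energy of 1.7 kcal/mol at M06-2X/def2-TZVP//B3LYP-D3(BJ)/def2-SVP in the gas phase, in electronic energy, between the separate, relaxed molecules of the two sides. From B3LYP-D3(BJ)/def2-SVP to M06-2X/def2-TZVP//B3LYP-D3(BJ)/def2-SVP the barrier, counted from the separated molecules, rises by 1.8 kcal/mol; both barriers are in electronic energy in the gas phase.

One name remains, ωB97X-D/6-311+G(d,p). Its entry for the saddle point is a 21.2 kcal/mol barrier at ωB97X-D/6-311+G(d,p)//B3LYP-D3(BJ)/def2-SVP in the gas phase, in electronic energy, above the separated molecules. Its entry for the product end is a reaction energy of 1.8 kcal/mol at ωB97X-D/6-311+G(d,p)//B3LYP-D3(BJ)/def2-SVP in the gas phase, in electronic energy, between the separate, relaxed molecules of the two sides. From B3LYP-D3(BJ)/def2-SVP to ωB97X-D/6-311+G(d,p)//B3LYP-D3(BJ)/def2-SVP the barrier, counted from the separated molecules, rises by 1.8 kcal/mol; both barriers are in electronic energy in the gas phase.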